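What happens to the barrier of this step between the two calculations, and what do I allow for on a next step of its class?

Start with the groups on the reacting atoms in the reaction as drawn, `CCO[C:1](OCC)=[C:5]=O.C[C:2]#[CH:4]>>CCO[C:1]1(OCC)[C:5](=O)[CH:4]=[C:2]1C`. As drawn, from left to right, this step is a [2+2] cycloaddition of a ketene with an alkyne to a cyclobutenone. The ketene `CCO[C:1](=[C:5]=O)OCC` has a chain of three atoms, C1, C5 and the carbonyl oxygen, joined by two double bonds. C1 carries two ethoxy groups, each bound through its oxygen, and it bears no hydrogen. C5 carries nothing beyond that oxygen and C1. The alkyne `[CH:4]#[C:2]C` has its triple bond between C2 and C4. C2 carries a methyl group, and C4 is the terminal carbon, with one hydrogen. So the two ends of the triple bond differ, and the two ketene carbons differ as well.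

Two bonds form between the molecules. C1-C2 forms, and it joins the carbon with the two ethoxy groups to the carbon with the methyl group. C5-C4 forms, and it joins the central ketene carbon to the carbon with the hydrogen. Within the ketene, C1-C5 drops to a single bond, while C5 keeps its double bond to oxygen. Within the alkyne, C4-C2 drops from a triple to a double bond. No atom leaves either molecule. The product `CCO[C:1]1(OCC)[C:5](=O)[CH:4]=[C:2]1C` is a four-membered carbon ring: C1 is now a saturated carbon, bonded to two ring neighbours and both ethoxy groups, and C5 is a ring ketone carbon.

Barriers from the separated molecules, in electronic energy, in the gas phase, on geometries optimised at B3LYP-D3(BJ)/def2-SVP. At B3LYP/def2-SVP this step's barrier is 13.0 kcal/mol, at B3LYP-D3(BJ)/def2-SVP 6.5 kcal/mol: a move by -6.5 kcal/mol. Over 33 steps of the class, computed alike, that change has a median of -6.1 kcal/mol; its middle eight tenths run from -8.1 kcal/mol to -4.7 kcal/mol: this step lies inside that span. For a next step of this class computed alike: add the class's median to the barrier at B3LYP/def2-SVP and allow for 2.0 kcal/mol: in eight of ten or more of these steps the sum lay that near the barrier at B3LYP-D3(BJ)/def2-SVP. On this step itself 13.0 kcal/mol with the median added gives 6.9 kcal/mol, 0.4 kcal/mol from the 6.5 kcal/mol at B3LYP-D3(BJ)/def2-SVP: within that allowance; without the median added the miss is 6.5 kcal/mol; this step is one of the 33 steps counted.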